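Look at what sits on the reacting atoms in this scheme: `C/[N+:2]([CH2-:5])=[CH:1]\[C:7](C)=[O:8].CC(=O)N[CH:3]=[CH2:6]>>CC(=O)N[C@H:3]1[CH2:5][N:2](C)[C@@H:1]([C:7](C)=[O:8])[CH2:6]1`. C1 carries an acetyl group, with C7 as its carbonyl carbon and O8 as its oxygen. Its neighbour N2 bears a methyl group and the formal positive charge. C5, the methylene end on N2, bears the formal negative charge. On the other molecule, C3 carries the acetamido group through its nitrogen, while C6 is a plain methylene end with hydrogens only.

As drawn, from left to right, this step is a 1,3-dipolar cycloaddition of an azomethine ylide to an alkene.

Two bonds form, C1-C6 and C5-C3. Each end of the alkene meets one end of the ylide, C6 at C1 and C3 at C5. C6-C3 and C1-N2 each drop to a single bond. The product as drawn has a five-membered ring with one nitrogen in it and no formal charges. In that ring, N2 keeps its methyl group, C1 keeps the acetyl group and C3 keeps the acetamido group. C7 and O8 stay outside the ring. C1 and C3 are stereocentres in the drawn product.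

The transition state followed here is endo, with the C7-O8 carbonyl group s-cis to the C1-N2 double bond. Endo here means that the acetamido group on the alkene points to the side of the dipole's middle atom.

Now the path, and the numbers that go with it. Energies are given in electronic energy at B3LYP-D3(BJ)/def2-SVP in the gas phase and a barrier is counted from the complex of the two partners, unless something else is named. Throughout, by bond order is meant the Wiberg bond order in the IAO basis.

The atoms to watch are C1 with C6, and C5 with C3. 1% of the way along the stretch of the path in which the bonds change, the electronic energy at B3LYP-D3(BJ)/def2-SVP in the gas phase lies 8.4 kcal/mol above the complex of the two partners; C1-C6 measures 2.82 Å (bond order 0.06), C5-C3 measures 2.75 Å (0.06).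

How high is the climb from the complex of the two partners? The calculation gives a barrier of 15.3 kcal/mol at B3LYP-D3(BJ)/def2-SVP in the gas phase, in electronic energy, above the complex of the two partners. Beside it stands a barrier of 16.4 kcal/mol at ωB97M-V/def2-TZVP//B3LYP-D3(BJ)/def2-SVP in the gas phase, in electronic energy, above the complex of the two partners.

Where along the stretch does the transition state sit? 43% of the stretch of the path in which the bonds change lies before the transition state. And how does it rate by bond orders, early or late? Early or late is judged here by the bond orders: on average the two forming bonds have come 33% of their way at the transition state (early under 40%, late over 60%), which makes it early; the place on the way, in per cent of the stretch, is a second measure. Along the path the bonds change in one stage.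

The atoms to watch again are C1, C6, C5 and C3. 100% of the way along the stretch of the path in which the bonds change, the electronic energy at B3LYP-D3(BJ)/def2-SVP in the gas phase lies 22.3 kcal/mol below the complex of the two partners; C1-C6 measures 1.70 Å (bond order 0.89), C5-C3 measures 1.57 Å (0.95). From the point at 100% of that stretch the energy has 9.1 kcal/mol yet to fall to the minimum at the product end of the path. Over the whole step the calculation has a -31.4 kcal/mol reaction energy at B3LYP-D3(BJ)/def2-SVP in the gas phase, in electronic energy, between the minima at the two ends of the path. On the same geometries the more reliable ωB97M-V/def2-TZVP gives this step a reaction energy of -42.5 kcal/mol.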